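`CS(=O)(=O)[N:8]=[N+:7]=[N-:5].CC(C)O[CH:3]=[CH2:9]`

The bonds to be made are N8-C9 and N5-C3, in the reaction `CS(=O)(=O)[N:8]=[N+:7]=[N-:5].CC(C)O[CH:3]=[CH2:9]>>CC(C)O[C@H:3]1[N:5]=[N:7][N:8](S(C)(=O)=O)[CH2:9]1`. As drawn, from left to right, this step is a 1,3-dipolar cycloaddition of an azide to an alkene. Both new bonds join the two partners, one at each end of the three-nitrogen chain. N8, the nitrogen that carries the methanesulfonyl group, forms its new bond to C9, the methylene end of the alkene. N5, the terminal nitrogen of the azide, forms its new bond to C3, the carbon that carries the isopropoxy group. No bond is broken outright in the drawing. Instead, C9-C3 drops to a single bond, and N8-N7 drops to a single bond. The azide as drawn has a positive formal charge on N7 and a negative one on N5, whereas the drawn product has no formal charges. In that product C3, N5, N7, N8 and C9 make a five-membered ring, and C3 bears the isopropoxy group and one hydrogen. The methanesulfonyl group stays on N8 and the isopropoxy group stays on C3 from one side of the arrow to the other.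

The structures fix the two ends of the step; they leave open what happens between them. For what follows, here the level is B3LYP-D3(BJ)/def2-SVP in the gas phase, energies are told in electronic energy and a barrier is measured from the complex of the two partners, save where something else is named. Throughout, the bond orders are of Wiberg's kind, in the IAO basis. Where on the path does the transition state lie? The transition state comes at 44% of the stretch of the path in which the bonds change. How far have the forming bonds changed at that place? At the transition state the two forming bonds stand, on average, at 37% of their change in bond order; under 40% counts as early and over 60% as late, so it is early; the per cent of the stretch measures something else, the place on the way. To see this at the atoms, take N8 with C9 and N5 with C3. In the calculation, 44% of the way along the stretch of the path in which the bonds change, the electronic energy at B3LYP-D3(BJ)/def2-SVP in the gas phase lies 22.4 kcal/mol above the complex of the two partners; N8-C9 measures 2.09 Å (bond order 0.36), N5-C3 measures 2.16 Å (0.35). How high is the barrier of the step? The calculation finds a 22.4 kcal/mol barrier at B3LYP-D3(BJ)/def2-SVP in the gas phase, in electronic energy, above the complex of the two partners. Beside it stands a 27.7 kcal/mol barrier at ωB97M-V/def2-TZVP//B3LYP-D3(BJ)/def2-SVP in the gas phase, in electronic energy, above the complex of the two partners.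

Then N8-C9 and N5-C3 are again the bonds to look at. In the same calculation, 73% of the way along the stretch of the path in which the bonds change, the electronic energy at B3LYP-D3(BJ)/def2-SVP in the gas phase lies 12.2 kcal/mol above the complex of the two partners; N8-C9 measures 1.78 Å (bond order 0.74), N5-C3 measures 1.88 Å (0.67). The point at 73% of that stretch is not the path's end: its energy stands 28.8 kcal/mol above the minimum at the product end of the path. The calculation gives a -16.6 kcal/mol reaction energy at B3LYP-D3(BJ)/def2-SVP in the gas phase, in electronic energy, between the minima at the two ends of the path. Do N8-C9 and N5-C3 change one after the other, or in the same stretch? Along the path N8-C9 and N5-C3 change together. The path runs in one stage.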